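Let us begin at the board with what the forecaster could see: the two structures, the bonds that change, the level, the medium and the question asked. It could see no number from the calculation.

Here is the step as drawn: `FC(F)(F)c1cccc([C:9]([S:2][CH2:3][CH:4]=[CH2:6])=[CH2:1])c1>>FC(F)(F)c1cccc([C:9](=[S:2])[CH2:1][CH2:6][CH:4]=[CH2:3])c1`.

As drawn, from left to right, this step is a Claisen-type [3,3]-sigmatropic rearrangement of an allyl vinyl or allyl aryl ether, sulfide or amine.

On the left, S2 links C9 to C3. C9 bears the aryl ring with its trifluoromethyl group and is doubly bonded to the methylene end C1. C3 is the saturated end of the allyl chain, and C4 is doubly bonded to C6. On the right, S2 is doubly bonded to C9, and the chain runs on through C1 and C6 to a double bond between C4 and C3. Reading the two sides against each other, we see that C1-C6 forms and S2-C3 breaks. C9-S2 rises to a double bond, C1-C9 drops to a single bond, C3-C4 rises to a double bond and C4-C6 drops to a single bond. These changes touch six atoms in a row: C1, C9, S2, C3, C4 and C6.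

From these structures the forecaster reasoned toward a barrier, two distances at the saddle point and the look of the transition state. The forecaster reasoned that the carbon-sulfur double bond of the product would be weak. It concluded that the step would be roughly thermoneutral or mildly exothermic. The forecaster inferred from this a central transition state. The forecaster thought that sulfur's bonds to carbon would be long and easily stretched. It expected S2-C3 to be well extended at the saddle point and to stand clearly longer than C1-C6. The forecaster guessed a figure for each of these two distances. The same weak, easily stretched bond should bring the barrier below that of the oxygen analogue. The aryl group on C9 should lower it somewhat by conjugation with the developing carbon-sulfur double bond. The forecaster guessed a figure for that barrier as well.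

Those expectations stay on the left of the board, and we bring in the calculation on the right, taking the energies to begin with. We need one convention: barriers are counted from the reactant at its lowest located minimum; unless something else is named they are given in enthalpy, in the gas phase, at ωB97M-V/def2-TZVP//B3LYP-D3(BJ)/def2-SVP. The calculation closes the balance of the two sides with a reaction energy in enthalpy between the separate, relaxed molecules of the two sides at ωB97M-V/def2-TZVP//B3LYP-D3(BJ)/def2-SVP in the gas phase that comes to -1.2 kcal/mol.

Now the medium, as a side question. Going from the gas phase to a conductor-like polarizable continuum model of toluene at B3LYP-D3(BJ)/def2-SVP, in electronic energy, moves the barrier, counted from the reactant at its lowest located minimum, by 0.4 kcal/mol, which counts as about the same. Going from the gas phase to a conductor-like polarizable continuum model of acetonitrile at B3LYP-D3(BJ)/def2-SVP, in electronic energy, moves the barrier, counted from the reactant at its lowest located minimum, by 0.9 kcal/mol, which counts as about the same. Going from the gas phase to the SMD (solvation model based on density) continuum model of acetonitrile at B3LYP-D3(BJ)/def2-SVP, in electronic energy, lowers the barrier, counted from the reactant at its lowest located minimum, by 1.5 kcal/mol.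

We turn to the climb in the gas phase. In the calculation, the barrier in enthalpy above the reactant at its lowest located minimum in the gas phase, always with the saddle point and the minima on both sides as optimised at B3LYP-D3(BJ)/def2-SVP, comes to 18.5 kcal/mol at B3LYP-D3(BJ)/def2-SVP, 22.9 kcal/mol at M06-2X/def2-TZVP, 18.8 kcal/mol at PBE0-D3(BJ)/def2-SVP, 24.7 kcal/mol at ωB97X-D/6-311+G(d,p) and 25.0 kcal/mol at ωB97M-V/def2-TZVP. The blind forecast of 26.5 kcal/mol for the barrier in enthalpy above the reactant at its lowest located minimum at ωB97M-V/def2-TZVP//B3LYP-D3(BJ)/def2-SVP in the gas phase lies 1.5 kcal/mol over the calculated value and counts as a hit.

Let us draw the saddle point. The reacting atoms form a ring of six atoms there, in the chair shape. The new carbon-carbon bond ends up with a C1-C6 distance of 1.55 Å at the product end of the path, and the optimised saddle point has a C1-C6 distance of 2.10 Å at the transition state. The forecast of 2.30 Å for C1-C6 is 0.20 Å longer than the calculated value.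

The sulfur-carbon bond starts with an S2-C3 distance of 1.85 Å at the reactant end of the path and stands with an S2-C3 distance of 2.28 Å at the transition state. The forecast of 2.45 Å for S2-C3 is 0.17 Å longer than the calculated value.

Distances alone leave us asking how far each bond has come, and for that we fix our terms: charges are IAO charges and bond orders are Wiberg bond orders in the IAO basis, at B3LYP-D3(BJ)/def2-SVP. At the saddle point the computed structure has a C1-C6 bond order of 0.45 at the transition state and an S2-C3 bond order of 0.50. Next come a C9-S2 bond order of 1.32 and a C3-C4 bond order of 1.42. The remaining pair of the ring has a C1-C9 bond order of 1.43 and a C4-C6 bond order of 1.44.

Now the charges, atom by atom. S2 has 0.12 e on S2 at the reactant end of the path and -0.02 e on S2 at the transition state. C3 has -0.31 e on C3 at the reactant end of the path and -0.26 e on C3 at the transition state. C1 has -0.29 e on C1 at the reactant end of the path and -0.24 e on C1 at the transition state. C6 has -0.29 e on C6 at the reactant end of the path and -0.24 e on C6 at the transition state.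

How far along are the two bonds we started from? C1-C6 has covered 46% of the way to its product bond order. S2-C3 has covered 48% of the way to its product bond order. On average the two forming and breaking bonds stand at 47% of their change in bond order. S2-C3 and C1-C6 are about equally far along at the transition state. The pair comes out with a synchronicity of 0.98 at the transition state.

What remains is the look of the path as a whole. The path has a single stage. The blind forecast that the transition state would be central holds: the saddle point is central.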